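What does the drawing settle before any calculation? In `[CH2:5]=[CH:8][CH:6]=[CH2:4].CN(C)C(=O)C[CH:1]=[O:3]>>CN(C)C(=O)C[C@@H:1]1[CH2:5][CH:8]=[CH:6][CH2:4][O:3]1` the diene `[CH2:5]=[CH:8][CH:6]=[CH2:4]` meets the aldehyde `CN(C)C(=O)C[CH:1]=[O:3]`. C5-C1 forms and C4-O3 forms, while C1-O3, C5-C8 and C4-C6 drop to single bonds, C6-C8 rises to a double bond, and a ring of six atoms closes. C1 carries a hydrogen and a methylene that leads on to the dimethylamide group, and C5 is a methylene end. The fluoro member has the diene `[CH2:5]=[CH:8]/[CH:6]=[CH:4]/F` and the same aldehyde. The one change is a fluorine in place of a hydrogen on C4, itself a reacting atom, the carbon bound for O3.

What should that fluorine do? The forecaster reasoned that its lone pair would raise the electron density at C5. The same lone pair should steady the positive character developing at C4. The forecaster expected the fluoro member to have the lower barrier, and it guessed a size for the gap.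

The level is ωB97M-V/def2-TZVP//B3LYP-D3(BJ)/def2-SVP in the gas phase, the energies are given in electronic energy and a barrier is counted from the separated molecules, unless something else is named. Each member's transition state is the endo one; the exo paths are not compared here. The direction first: the blind forecast that the fluoro member would have the lower barrier holds: the barrier in electronic energy above the separated molecules at ωB97M-V/def2-TZVP//B3LYP-D3(BJ)/def2-SVP in the gas phase for the hydrogen member, 25.0 kcal/mol, is higher than that for the fluoro member, 19.4 kcal/mol. What is the gap between the two members? The barrier in electronic energy above the separated molecules at ωB97M-V/def2-TZVP//B3LYP-D3(BJ)/def2-SVP in the gas phase of the fluoro member lies 5.6 kcal/mol below that of the hydrogen member. The blind forecast of 2.0 kcal/mol for the gap by which the fluoro member would lie below the other, both barriers taken in electronic energy above the separated molecules at ωB97M-V/def2-TZVP//B3LYP-D3(BJ)/def2-SVP in the gas phase, came out 3.6 kcal/mol too small.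

A number like that says nothing yet about the reacting atoms, and those have to be inspected one at a time. By bond order is meant the Wiberg bond order in the IAO basis, by charge the IAO charge, at B3LYP-D3(BJ)/def2-SVP. The fluorine stands on C4. The bond to ask about next is C4-O3. How far has it come at each transition state? The share of its change in bond order that C4-O3 has made at the transition state of the hydrogen member, 35%, is larger than that at the transition state of the fluoro member, 28%. Within the fluoro member, at the transition state of the fluoro member, C4-O3 is less advanced than C5-C1. And what of the other new bond, and of its two carbons? The two members are about the same in the share of its change in bond order that C5-C1 has made, the charge on C5 and the charge on C1, all at the transition state.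

Which charges remain to be checked? The carbon bearing the fluorine comes up again: the charge on C4 at the transition state of the fluoro member, 0.29 e, is more positive than that at the transition state of the hydrogen member, -0.13 e. At its partner in the new bond, the charge on O3 at the transition state of the fluoro member, -0.49 e, is more negative than that at the transition state of the hydrogen member, -0.45 e.

Where does each step end? The reaction energy in electronic energy between the separate, relaxed molecules of the two sides at ωB97M-V/def2-TZVP//B3LYP-D3(BJ)/def2-SVP in the gas phase for the hydrogen member, -28.2 kcal/mol, is higher than that for the fluoro member, -37.5 kcal/mol.

A sceptic has one more question: how far does the effect hang on the method? The barrier in electronic energy above the separated molecules at B3LYP-D3(BJ)/def2-SVP in the gas phase for the hydrogen member, 19.7 kcal/mol, is higher than that for the fluoro member, 12.6 kcal/mol.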